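Here is the case on the board for today: `COC(=O)[C:6]1=[C:5](C2CC2)[CH2:1][C:7](=O)[O:9][CH2:8]1>>COC(=O)[C:6]([C:5](C1CC1)=[CH2:1])=[CH2:8].O=[C:7]=[O:9]`. The step drawn here, read from left to right, is a retro-hetero-Diels-Alder loss of carbon dioxide from a 3,6-dihydro-2-pyranone to a diene. What sits on the reacting atoms, then? Start with the reactant, and go once round its ring: C6, C5, C1, C7, O9, C8, and back to C6. C6 carries the methyl ester group, and C5, joined to C6 by the ring's carbon-carbon double bond, carries a cyclopropyl group. Neither of these two carbons bears a hydrogen. C1 is a methylene carbon between C5 and the carbonyl carbon C7. C8 is a methylene carbon between C6 and the ring oxygen O9. Which bonds are gone on the product side? Two bonds break: C1-C7 and C8-O9. The ring is cut in two places, and C7 leaves with O9 and its carbonyl oxygen as carbon dioxide. What is new? O9-C7 rises to a double bond. C1-C5 and C6-C8 each rise to a double bond too, and C5-C6 drops to a single bond. And the other product? You now have an open-chain diene, with C1 and C8 as its methylene ends and C5 and C6 as its inner carbons. Each reaction energy is taken between the separate, relaxed molecules of the two sides; the geometries come from B3LYP-D3(BJ)/def2-SVP and stay the same at both levels; the energies are electronic, in the gas phase. At B3LYP-D3(BJ)/def2-SVP this step's reaction energy is 9.6 kcal/mol; at B3LYP-D3(BJ)/def2-TZVP it is 2.5 kcal/mol, a shift of -7.1 kcal/mol. In this class, with 492 steps counted, shifts run from -7.1 kcal/mol to -5.9 kcal/mol in eight cases of ten, with a median of -6.4 kcal/mol; this step is among those counted and lies at the lower end of that span. On a further step of the class, the class's rule gives its reaction energy at B3LYP-D3(BJ)/def2-TZVP as the one at B3LYP-D3(BJ)/def2-SVP less 6.4 kcal/mol, give or take 0.7 kcal/mol, that span's farthest reach from its median; the margin is on the shift between the two levels alone, not on how accurate either level is. On this step: 9.6 kcal/mol less 6.4 kcal/mol gives 3.2 kcal/mol; the value computed at B3LYP-D3(BJ)/def2-TZVP is 2.5 kcal/mol, 0.7 kcal/mol away, inside the margin.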